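`C/[CH:1]=[CH:3]\Br.Fc1cc(F)cc([C:6](=[O:4])[O:7][OH:10])c1`

What can be read off the structures before any energy is known? C1 carries a methyl group, C3 carries a bromine, and a double bond joins the two carbons. In the other molecule, a ring with two fluorines bears C6. C6 carries the carbonyl oxygen O4 and also O7, and O7 is joined to O10, which bears H10. The step as drawn is `C/[CH:1]=[CH:3]\Br.Fc1cc(F)cc([C:6](=[O:4])[O:7][OH:10])c1>>C[C@@H:1]1[C@H:3](Br)[O:10]1.Fc1cc(F)cc([C:6]([OH:4])=[O:7])c1`.

As drawn, from left to right, this step is an epoxidation of an alkene by a peracid (the Prilezhaev reaction).

Three bonds form, C1-O10, C3-O10 and H10-O4, and two break, O10-H10 and O10-O7. What should that cost? The forecaster reasoned that the methyl group on C1 would help and that the bromine on C3 would make the alkene a poorer nucleophile. The forecaster reasoned that the two fluorines would make O10 more electrophilic and lower the barrier somewhat. The forecaster expected these effects to partly offset, leaving a barrier somewhat above that of a simple alkene with an activated peracid. What of the overall energy change? The forecaster reasoned that a weak oxygen-oxygen bond and a carbon-carbon pi bond would give way to two strong carbon-oxygen sigma bonds. The forecaster expected the bromine to destabilize the product slightly and the reaction to remain strongly exothermic.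

A barrier means nothing until its energy and its zero are fixed. Unless something else is named, an energy here is an electronic energy at ωB97M-V/def2-TZVP on geometries from B3LYP-D3(BJ)/def2-SVP in the gas phase and a barrier is counted from the separated molecules. The step then faces a barrier of 24.7 kcal/mol above the separated molecules, in electronic energy at ωB97M-V/def2-TZVP//B3LYP-D3(BJ)/def2-SVP in the gas phase. On the height of the saddle point, the blind forecast of 18.0 kcal/mol for the barrier in electronic energy above the separated molecules at ωB97M-V/def2-TZVP//B3LYP-D3(BJ)/def2-SVP in the gas phase was 6.7 kcal/mol too low.

Is the bare electronic energy enough? Zero-point energy is the vibrational energy that a molecule keeps even in its lowest state. With that term, the step shows a barrier of 24.5 kcal/mol above the separated molecules, in electronic energy with zero-point energy at ωB97M-V/def2-TZVP//B3LYP-D3(BJ)/def2-SVP in the gas phase. Enthalpy comes next, with a barrier of 24.5 kcal/mol above the separated molecules, in enthalpy at ωB97M-V/def2-TZVP//B3LYP-D3(BJ)/def2-SVP in the gas phase.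

What does free energy say? The calculation has a barrier of 36.1 kcal/mol above the separated molecules, in free energy (harmonic, 1 atm) at ωB97M-V/def2-TZVP//B3LYP-D3(BJ)/def2-SVP in the gas phase. At B3LYP-D3(BJ)/def2-SVP in the gas phase, free energy (harmonic, 1 atm) in place of electronic energy raises the barrier, counted from the separated molecules, by 11.4 kcal/mol. Does the standard state matter? The step shows a barrier of 34.2 kcal/mol above the separated molecules, in free energy (harmonic, 1 M) at ωB97M-V/def2-TZVP//B3LYP-D3(BJ)/def2-SVP in the gas phase. And the treatment of the low modes? It brings a barrier of 37.8 kcal/mol above the separated molecules, in free energy (low modes after Grimme, 1 atm) at ωB97M-V/def2-TZVP//B3LYP-D3(BJ)/def2-SVP in the gas phase. With both changes, the step has a barrier of 35.9 kcal/mol above the separated molecules, in free energy (low modes after Grimme, 1 M) at ωB97M-V/def2-TZVP//B3LYP-D3(BJ)/def2-SVP in the gas phase.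

Must the count start from separated molecules? The two partners also form a complex, and from there the step shows a barrier of 28.7 kcal/mol above the complex of the two partners, in electronic energy at ωB97M-V/def2-TZVP//B3LYP-D3(BJ)/def2-SVP in the gas phase. The same start yields a barrier of 30.8 kcal/mol above the complex of the two partners, in free energy (harmonic, 1 atm) at ωB97M-V/def2-TZVP//B3LYP-D3(BJ)/def2-SVP in the gas phase. Counted from the complex of the two partners the barrier in electronic energy at B3LYP-D3(BJ)/def2-SVP in the gas phase is 5.7 kcal/mol higher than counted from the separated molecules. One caution: in a basis of this size each partner borrows the other's basis functions once the two are close, which lowers the complex and the transition state by a few kcal/mol against the separated molecules (basis-set superposition).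

Where does the step lead? The path has a -56.4 kcal/mol reaction energy between the minima at the two ends of the path, in electronic energy at ωB97M-V/def2-TZVP//B3LYP-D3(BJ)/def2-SVP in the gas phase. The geometry method finds a -56.7 kcal/mol reaction energy between the minima at the two ends of the path, in electronic energy at B3LYP-D3(BJ)/def2-SVP in the gas phase. The two sides show a -51.7 kcal/mol reaction energy between the separate, relaxed molecules of the two sides, in electronic energy at ωB97M-V/def2-TZVP//B3LYP-D3(BJ)/def2-SVP in the gas phase. The blind forecast of -50.0 kcal/mol for the reaction energy in electronic energy between the separate, relaxed molecules of the two sides at ωB97M-V/def2-TZVP//B3LYP-D3(BJ)/def2-SVP in the gas phase was 1.7 kcal/mol too high, which counts as a hit.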